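`C[C@@H](C(=O)C(F)(F)F)[c:1]1[n:7][s:8][c:6](=O)[o:9]1`

The ring carbon C1 of `C[C@@H](C(=O)C(F)(F)F)[c:1]1[n:7][s:8][c:6](=O)[o:9]1` carries a side chain whose attached carbon holds a hydrogen, a methyl group and a carbonyl group, and that carbonyl carbon bears the trifluoromethyl group. Within the ring, C1 is joined to N7 and O9. C6 is joined to O9 and S8 and carries a carbonyl oxygen, and S8 is joined to N7. The reactant thus contains a five-membered ring.

The reaction as drawn is `C[C@@H](C(=O)C(F)(F)F)[c:1]1[n:7][s:8][c:6](=O)[o:9]1>>C[C@@H](C(=O)C(F)(F)F)[C:1]#[N+:7][S-:8].O=[C:6]=[O:9]`. Two bonds break, C1-O9 and S8-C6. C6-O9 rises to a double bond in the carbon dioxide. On the right of the arrow, C1-N7 is drawn as a triple bond, with a formal positive charge on N7 and a formal negative charge on S8. The side chain stays on C1.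

The step drawn here, read from left to right, is a loss of carbon dioxide from a 1,3,4-oxathiazol-2-one to a nitrile sulfide.

Where do the structures of this step come from? The saddle point and the minima on both sides were optimised at B3LYP-D3(BJ)/def2-SVP in the gas phase. Every other level named below is a single-point calculation on those structures.

How high is the saddle point above the reactant? Unless something else is named, an energy here is an electronic energy at B3LYP-D3(BJ)/def2-SVP in the gas phase, and a barrier is counted from the reactant at its lowest located minimum. For this step the calculation finds a 34.6 kcal/mol barrier in electronic energy above the reactant at its lowest located minimum at B3LYP-D3(BJ)/def2-SVP in the gas phase.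

What do the other levels give for this saddle point? The calculation has a 35.2 kcal/mol barrier in electronic energy above the reactant at its lowest located minimum at B3LYP/def2-SVP//B3LYP-D3(BJ)/def2-SVP in the gas phase. Next to it stands a 34.6 kcal/mol barrier in electronic energy above the reactant at its lowest located minimum at B3LYP-D3(BJ)/def2-TZVP//B3LYP-D3(BJ)/def2-SVP in the gas phase. Three levels remain, and the saddle point carries a 38.8 kcal/mol barrier in electronic energy above the reactant at its lowest located minimum at M06-2X/6-311+G(d,p)//B3LYP-D3(BJ)/def2-SVP in the gas phase. Then comes a 39.4 kcal/mol barrier in electronic energy above the reactant at its lowest located minimum at ωB97X-D/6-311+G(d,p)//B3LYP-D3(BJ)/def2-SVP in the gas phase. The set closes with a 42.0 kcal/mol barrier in electronic energy above the reactant at its lowest located minimum at ωB97M-V/def2-TZVP//B3LYP-D3(BJ)/def2-SVP in the gas phase.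

What separates the two sides of the arrow once the molecules have relaxed? The step comes out with a reaction energy of 17.8 kcal/mol in electronic energy between the separate, relaxed molecules of the two sides at B3LYP-D3(BJ)/def2-SVP in the gas phase. Beside that entry stands a reaction energy of 12.5 kcal/mol in electronic energy between the separate, relaxed molecules of the two sides at B3LYP/def2-SVP//B3LYP-D3(BJ)/def2-SVP in the gas phase. Then comes a reaction energy of 14.6 kcal/mol in electronic energy between the separate, relaxed molecules of the two sides at B3LYP-D3(BJ)/def2-TZVP//B3LYP-D3(BJ)/def2-SVP in the gas phase. The computed values continue with a reaction energy of 18.6 kcal/mol in electronic energy between the separate, relaxed molecules of the two sides at M06-2X/6-311+G(d,p)//B3LYP-D3(BJ)/def2-SVP in the gas phase. Next stands a reaction energy of 17.8 kcal/mol in electronic energy between the separate, relaxed molecules of the two sides at ωB97X-D/6-311+G(d,p)//B3LYP-D3(BJ)/def2-SVP in the gas phase. The final entry is a reaction energy of 24.5 kcal/mol in electronic energy between the separate, relaxed molecules of the two sides at ωB97M-V/def2-TZVP//B3LYP-D3(BJ)/def2-SVP in the gas phase.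

How far does each barrier lie from the one at the level of the geometry? Taking the levels in the same order, in electronic energy in the gas phase, the change from B3LYP-D3(BJ)/def2-SVP to B3LYP/def2-SVP//B3LYP-D3(BJ)/def2-SVP moves the barrier, counted from the reactant at its lowest located minimum, by 0.5 kcal/mol, which counts as about the same. Next, in electronic energy in the gas phase, the change from B3LYP-D3(BJ)/def2-SVP to B3LYP-D3(BJ)/def2-TZVP//B3LYP-D3(BJ)/def2-SVP moves the barrier, counted from the reactant at its lowest located minimum, by 0.0 kcal/mol, which counts as about the same. For the three remaining levels, in electronic energy in the gas phase, the change from B3LYP-D3(BJ)/def2-SVP to M06-2X/6-311+G(d,p)//B3LYP-D3(BJ)/def2-SVP raises the barrier, counted from the reactant at its lowest located minimum, by 4.2 kcal/mol. Then, in electronic energy in the gas phase, the change from B3LYP-D3(BJ)/def2-SVP to ωB97X-D/6-311+G(d,p)//B3LYP-D3(BJ)/def2-SVP raises the barrier, counted from the reactant at its lowest located minimum, by 4.8 kcal/mol. Finally, in electronic energy in the gas phase, the change from B3LYP-D3(BJ)/def2-SVP to ωB97M-V/def2-TZVP//B3LYP-D3(BJ)/def2-SVP raises the barrier, counted from the reactant at its lowest located minimum, by 7.4 kcal/mol.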